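A: The forecaster had the drawn structures, the list of changing bonds, the level and the medium in front of it. It had no number from the calculation. The step it faced is this: `C1[C@@H]2[C@H]1[CH2:2][C@@H:7]2[OH:8]>>C1[C@@H]([CH:7]=[O:8])[C@H]1[CH3:2]`.

B: What can anyone read off that drawing?

A: C7 carries O8, and O8 carries H8. C7-C2 belongs to a four-membered ring, and that ring is fused to a three-membered ring. On the way across, O8-H8 breaks, C2-H8 forms, C7-C2 breaks and O8-C7 rises to a double bond. What remains is a three-membered ring bearing an aldehyde group and a methyl group. The reacting atoms H8, O8, C7 and C2 form a ring of four atoms at the transition state.

B: How did the forecaster reason from that?

A: The forecaster reasoned that a closed loop of four centres would be awkward and costly. It reasoned that the hydrogen would have to bridge two closely held atoms while a carbon-carbon bond was being cut.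

B: Did anything pull the other way?

A: The forecaster thought that opening the four-membered ring should pay back energy, and that the new carbonyl should act as a sink. It concluded that neither effect would remove the cost of the four-centre loop. The forecaster guessed a figure for the barrier from that balance.

B: And the geometry?

A: The forecaster reasoned that the hydrogen should sit roughly midway and slightly closer to oxygen. It pictured C7-C2 stretched but still present with the hydrogen shared, and it judged the transition state central.

B: Then over to the calculation. What are the terms for its energies?

A: For the record, energies are given in electronic energy at ωB97M-V/def2-TZVP//B3LYP-D3(BJ)/def2-SVP in the gas phase, unless something else is named, and a barrier is counted from the minimum at the reactant end of the path. On the shape of the route, the path runs in one stage.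

B: How do the two ends of the path compare?

A: The calculation arrives at a -18.3 kcal/mol reaction energy in electronic energy between the minima at the two ends of the path at ωB97M-V/def2-TZVP//B3LYP-D3(BJ)/def2-SVP in the gas phase.

B: And how high is the climb?

A: Computed for this step, there is a barrier in electronic energy above the minimum at the reactant end of the path at ωB97M-V/def2-TZVP//B3LYP-D3(BJ)/def2-SVP in the gas phase that comes to 74.8 kcal/mol. The blind forecast of 56.0 kcal/mol for the barrier in electronic energy above the minimum at the reactant end of the path at ωB97M-V/def2-TZVP//B3LYP-D3(BJ)/def2-SVP in the gas phase lies 18.8 kcal/mol under the calculated value.

B: Now the hydrogen. Where does it stand on the carbon side?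

A: The optimised saddle geometry has C2-H8 measuring 1.52 Å at the transition state. The forecast of 1.48 Å for C2-H8 is 0.04 Å shorter than the calculated value and counts as a hit.

B: And on the oxygen side?

A: The path opens with O8-H8 measuring 0.97 Å at the reactant end of the path, then comes O8-H8 measuring 1.29 Å at the transition state. The forecast of 1.22 Å for O8-H8 is 0.07 Å shorter than the calculated value and counts as a hit.

B: What about the ring bond?

A: It opens with C7-C2 measuring 1.57 Å at the reactant end of the path, then comes C7-C2 measuring 1.96 Å at the transition state.

B: Distances are one view of these bonds. What is the other?

A: Electron counts, and here by bond order is meant the Wiberg bond order in the IAO basis, by charge the IAO charge, at B3LYP-D3(BJ)/def2-SVP. The three bonds that form or break carry a bond order of 0.23 for C2-H8 at the transition state, a bond order of 0.28 for O8-H8 and a bond order of 0.46 for C7-C2. The carbonyl bond in the making has a bond order of 1.15 for O8-C7.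

B: And the two carbons of the ring bond?

A: One end shows a charge of 0.10 e on C7 at the reactant end of the path, then a charge of 0.24 e on C7 at the transition state. The other end shows a charge of -0.27 e on C2 at the reactant end of the path, then a charge of -0.42 e on C2 at the transition state.

B: How do the bonds stand against their full change?

A: C2-H8 stands at 24% of its change in bond order, and O8-H8 stands at 69% of its change in bond order. C7-C2 stands at 53% of its change in bond order. At the transition state, C2-H8 is less advanced than O8-H8, and C7-C2 is further along than C2-H8 at the transition state.

B: Over all three?

A: The three forming and breaking bonds have made 49% of their change in bond order on average at the transition state. The blind forecast that the transition state would be central holds: the saddle point is central.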